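Which groups sit on the reacting atoms, and what stands next to them? Read them off the drawing: `COC(OC)[C:8]1=[CH:2][C:5](C)(C)[S:7][CH:6]=[CH:1]1>>COC(OC)/[C:8]([CH:2]=[C:5](C)C)=[CH:1]/[CH:6]=[S:7]`. C5, the saturated ring carbon, carries two methyl groups and is bonded to S7 and C2. C8 carries the dimethoxymethyl group and stands between C2 and C1. C6 is bonded to S7 and carries one hydrogen, as do C1 and C2. The drawing leaves no doubt on the bond at stake: S7-C5 breaks.

As drawn, from left to right, this step is a six-electron ring opening of a 2H-thiopyran, in which the bond from sulfur to the saturated ring carbon breaks, to an open-chain thiocarbonyl compound with a cis middle double bond.

What must the other ring bonds do in the drawing? S7-C6, C5-C2 and C8-C1 each rise to a double bond, and C2-C8 and C1-C6 each drop to a single bond.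

The forecaster reasoned that nothing beyond this cyclic shift would be needed. It expected a concerted path with a single transition state and no intermediate. The forecaster reasoned that the tertiary carbon C5 and the soft sulfur bond would lower the barrier below that of a generic ring opening. The forecaster judged that the weak carbon-sulfur double bond of the thiocarbonyl end would leave the open chain somewhat uphill of the ring. A moderately uphill concerted opening should have a central transition state, the forecaster concluded.

None of that is worth anything until it is tested. Energies are given in electronic energy at B3LYP-D3(BJ)/def2-SVP in the gas phase, unless something else is named, and a barrier is counted from the minimum at the reactant end of the path. For the bonds, the bond orders are of Wiberg's kind, in the IAO basis and the charges are IAO charges.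

Start with S7-C5: how long is it, and what does that point of the path cost? 4% into the stretch of the path in which the bonds change, the electronic energy at B3LYP-D3(BJ)/def2-SVP in the gas phase stands at 5.6 kcal/mol above the minimum at the reactant end of the path; S7-C5 is 2.02 Å long (bond order 0.88).

Where does the transition state lie? The transition state comes at 66% of the stretch of the path in which the bonds change. As to its position, the blind forecast that the transition state would be central does not hold: judged by how far the bond change has come at the transition state, 73% (under 40% early, over 60% late), the transition state is late; the per cent of the stretch says where it lies on the way, which is another measure.

And the shape of the path? The blind forecast that the path would run in one stage holds: the path has a single stage.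

How high is that transition state? The calculation gives a barrier in electronic energy above the minimum at the reactant end of the path at ωB97M-V/def2-TZVP//B3LYP-D3(BJ)/def2-SVP in the gas phase that comes to 30.4 kcal/mol. Beside it the computed path has a barrier in electronic energy above the minimum at the reactant end of the path at B3LYP-D3(BJ)/def2-SVP in the gas phase that comes to 22.1 kcal/mol. The blind forecast of 31.0 kcal/mol for the barrier in electronic energy above the minimum at the reactant end of the path at B3LYP-D3(BJ)/def2-SVP in the gas phase came out 8.9 kcal/mol too high.

What of S7-C5 further along? 75% into the stretch of the path in which the bonds change, the electronic energy at B3LYP-D3(BJ)/def2-SVP in the gas phase stands at 21.9 kcal/mol above the minimum at the reactant end of the path; S7-C5 is 2.71 Å long (bond order 0.20). The point at 75% of that stretch is not the path's end: its energy stands 4.8 kcal/mol above the minimum at the product end of the path. The step as a whole comes with a reaction energy of 17.1 kcal/mol in electronic energy between the minima at the two ends of the path at B3LYP-D3(BJ)/def2-SVP in the gas phase.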